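The bonds to be made and broken are read from the labelled reaction `C[Se@:2](=[O:1])[CH2:7][CH2:8]c1ccco1>>C[Se:2][OH:1].c1coc([CH:8]=[CH2:7])c1`: H8-O1 has to form, and H8-C8 and C7-Se2 have to break. The step drawn here, read from left to right, is a selenoxide syn elimination. The reactant is a single molecule, and two product molecules stand on the right of the arrow. In the reactant, the selenium atom Se2 carries three groups: a methyl group, the oxygen O1, drawn with a double bond, and the methylene carbon C7. Se2 is drawn with a defined configuration. C7 is joined to C8, a second methylene carbon, and C8 bears a furan ring. That ring has five atoms, one of them oxygen, and it is attached to C8 through the ring carbon next to its oxygen. H8 is one of the two hydrogens on C8. O1 carries nothing but Se2 in the reactant.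

In the step, H8 passes from C8 to O1, so H8-O1 forms and H8-C8 breaks. C7-Se2 breaks as well, which separates the selenium atom, with its methyl group and O1, from the two-carbon chain. C8-C7 rises to a double bond, and Se2-O1 drops to a single bond. One bond thus forms, two break, and two change their order. At the saddle point the reacting atoms form a ring of five atoms: H8, O1, Se2, C7 and C8.

The selenium product has Se2 bearing the methyl group and O1, and O1 now bears the former H8 as a hydroxyl group. The carbon product is a furan with a vinyl group on the ring carbon next to the ring oxygen: C8 carries the ring and one hydrogen, and C7 is a terminal methylene end with two hydrogens. The furan ring is drawn alike on both sides of the arrow, and it stands directly on C8, one of the two reacting carbons. The methyl group stands directly on Se2 on both sides.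

Counted from the minimum at the reactant end of the path, the energies are electronic, at B3LYP-D3(BJ)/def2-SVP in the gas phase; how far a bond has come is measured by the share made of its change in Wiberg bond order from end to end of the path. The barrier comes to 15.8 kcal/mol, the reaction energy to -10.4 kcal/mol. The saddle point has H8-O1 at 1.29 Å (bond order 0.41), H8-C8 at 1.34 Å (bond order 0.47) and C7-Se2 at 2.36 Å (bond order 0.54). On the mean the three forming and breaking bonds have come 44% of their way at the saddle point; the 73 steps of its class computed alike show a median of 46%, eight of ten between 44% and 48%: this step lies at the lower edge of that span, within a point of its end. These steps split at their median reaction energy, -6.7 kcal/mol: the more downhill half has its saddle points at a median of 46%, the other half at 47%: within a point of each other: in this class the two halves do not part; this step is of the more downhill half. Beside two other classes computed alike, from the most downhill on, each with its median reaction energy and the median of how far the bonds have come at its saddle points: a Diels-Alder reaction, 3,898 steps: -35.0 kcal/mol, 35%; a [2,3]-sigmatropic rearrangement of an allylic sulfoxide or selenoxide (the Mislow-Evans type), 96 steps: -10.2 kcal/mol, 45%; this step's class, 73 steps: -6.7 kcal/mol, 46%. In this step's class the bonds have come within 2 points of the class's median in eight of ten or more of the steps: so much to allow for on a next step of the class. On the same geometries the more reliable ωB97M-V/def2-TZVP gives this step a barrier of 23.1 kcal/mol. ωB97M-V/def2-TZVP also gives this step a reaction energy of -5.8 kcal/mol, though there it is not clearly the better level. At ωB97M-V/def2-TZVP the median reaction energy for this step's class would be about -4 kcal/mol in place of -6.7 kcal/mol. At ωB97M-V/def2-TZVP the median reaction energy for the [2,3]-sigmatropic rearrangement of an allylic sulfoxide or selenoxide would be about -1 kcal/mol in place of -10.2 kcal/mol.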